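`CC(=O)c1ccc(-[n:5]2[n:1][n:7][c:3](C)[n:2]2)cc1`

Two bonds, C3-N7 and N5-N1, have to break in `CC(=O)c1ccc(-[n:5]2[n:1][n:7][c:3](C)[n:2]2)cc1>>CC(=O)c1ccc([N-:5][N+:2]#[C:3]C)cc1.[N:1]#[N:7]`: what becomes of the ring that holds them, and what barrier does the step have?

The step drawn here, read from left to right, is a loss of dinitrogen from a 2,5-disubstituted tetrazole to a nitrile imine.

The reactant `CC(=O)c1ccc(-[n:5]2[n:1][n:7][c:3](C)[n:2]2)cc1` is one neutral molecule built on a five-membered ring of four nitrogen atoms and one carbon atom. Read round the ring, its atoms run N5, N1, N7, C3, N2 and close again at N5. N1 and N7 are the neighbouring pair of nitrogen atoms that carry no substituent, and the two breaking bonds are the ring bonds on either side of that pair: N5-N1 on one side, C3-N7 on the other. N2 is also bare, and it stands between N5 and C3. N5 bears a benzene ring, which carries an acetyl group in the para position. C3 bears a methyl group. The benzene ring, the acetyl group and the methyl group keep all their bonds as drawn. The step joins no two atoms that were apart in the reactant: the other two changes lie in bonds already present, C3-N2 and N1-N7. With both ring bonds broken, the single reactant becomes two molecules. N1 and N7 depart as dinitrogen, `[N:1]#[N:7]`, with N1-N7 drawn as a triple bond. The other product, `C[C:3]#[N+:2][N-:5]c1ccc(C(C)=O)cc1`, is an open chain in which C3-N2 is drawn as a triple bond, N2 carries a formal positive charge, and N5 carries a formal negative charge beside its benzene ring.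

On geometries from B3LYP-D3(BJ)/def2-SVP throughout: electronic energies in the gas phase, with barriers from the minimum at the reactant end of the path. At M06-2X/def2-TZVP this step's barrier is 43.9 kcal/mol, at ωB97M-V/def2-TZVP 45.4 kcal/mol: a move by +1.5 kcal/mol. In its class, 55 steps computed alike, the same change comes to +1.3 kcal/mol in the median and to between +1.0 kcal/mol and +1.5 kcal/mol in eight of ten: this step lies at the upper edge of that span. Add the class's median to a barrier at M06-2X/def2-TZVP: in eight of ten or more of these steps the sum lay within 0.3 kcal/mol of the barrier at ωB97M-V/def2-TZVP; on a next step of the class allow for as much. For this step too the sum came within the allowance: 45.2 kcal/mol, 0.2 kcal/mol from its barrier at ωB97M-V/def2-TZVP; taken as it is, the barrier at M06-2X/def2-TZVP misses that at ωB97M-V/def2-TZVP by 1.5 kcal/mol; this step is itself among the 55 steps counted.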